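`CC(C)(C)n1cc(C#N)c2cc([CH:4]=[O:6])cnc21.[IrH+:5]1<-2<-3<-4<-5(<-[cH]6[cH-]5[cH]4[cH]2[cH]36)<-[NH:1](CC[O:2]1)C`

The hydrogen H5, the oxygen O2 and the nitrogen N1, which carries H1 and a methyl group, sit next to the metal Ir5 in the step `CC(C)(C)n1cc(C#N)c2cc([CH:4]=[O:6])cnc21.[IrH+:5]1<-2<-3<-4<-5(<-[cH]6[cH-]5[cH]4[cH]2[cH]36)<-[NH:1](CC[O:2]1)C>>CC(C)(C)n1cc(C#N)c2cc([CH2:4][OH:6])cnc21.[Ir+:5]1<-2<-3<-4<-5([O:2]CC[N:1]1C)<-[cH]1[cH]2[cH]5[cH-]3[cH]14`. What happens here is the reduction of a carbonyl group by an iridium hydride and the amine bound beside it. The partner of the metal is an aldehyde: the group C4-O6 sits on a pyridine ring fused to a pyrrole ring, whose nitrogen carries a tert-butyl group and whose ring carbon carries a nitrile. The source of both geometries and energies is a neural network potential, OrbMol v2. In the starting complex Ir5 holds cyclopentadienyl and an amino alkoxide, and an ethylene bridge joins N1 to O2 to close a chelate ring with the metal. The whole is neutral, as the charges drawn on the metal and on its ring cancel. The two molecules form one complex at the start and at the end. In the drawing C4-H5 and O6-H1 form while Ir5-H5 and N1-H1 break.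

The drawing leaves several matters open. Which arrangement of the aldehyde and the complex was followed? The aromatic ring on C4 faces the ring ligand of Ir5, and the opposite arrangement was not computed. How far have the hydrogens travelled at the top of the step, and do they travel in step with each other? At the saddle point the hydride lies nearer to carbon than to the metal but still bridges both, and the proton is on the move. The lengths give the details, starting with the hydrogen on the metal. Ir5-H5 passes from 1.59 Å in the first minimum to 1.99 Å at the transition state, and C4-H5 goes from 1.21 Å in the transition state to 1.10 Å in the second minimum. The hydrogen on nitrogen comes next. In the first minimum N1-H1 is 1.02 Å, at the transition state 1.16 Å, and in the second minimum O6-H1 measures 0.98 Å. The saddle-point length of O6-H1 is left out, as the method fixes it less well. The two transfers each have their own angle. The angle Ir5-H5-C4 is 143° at the transition state, and the angle N1-H1-O6 measures 170° at the transition state. The heavy atoms complete the picture of the three points. O6-C4 is 1.32 Å in the transition state, against 1.21 Å in the first minimum and 1.41 Å in the second minimum. Ir5-N1 goes from 2.15 Å in the first minimum to 2.09 Å in the transition state and to 1.94 Å in the second minimum, and at the saddle point Ir5-O2 is 1.98 Å; it is 2.04 Å in the first minimum and 1.96 Å in the second minimum.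

What does the passage cost, and where does it end? OrbMol v2 approximates ωB97M-V/def2-TZVPD; a small network taught at that level on similar steps corrected its electronic energies. The electronic energies contain no zero-point energy, and a hydrogen moves in this step. The zero is the first minimum, with gas-phase electronic energy. In the drawn direction the path crosses a 19.4 kcal/mol barrier. Just one starting arrangement and conformer of the partners was followed. The end lies at 0.7 kcal/mol against the start, which counts as level.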